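In `C[C:4](C)=[N+:5]=[N-:1].C[C:7](CO)=[CH2:3]>>C[C:4]1(C)[N:5]=[N:1][CH2:3][C@:7]1(C)CO`, which bonds have to be made and broken, and how high is the barrier?

Start with the list. Two bonds have to form, C4-C7 and N1-C3. No bond breaks outright: C4-N5 drops to a single bond, and C7-C3 drops to a single bond.

Now take the reactants one at a time and see where that list comes from. In `C[C:4](C)=[N+:5]=[N-:1]` the atoms C4, N5 and N1 make a chain of three. C4 carries two methyl groups and is doubly bonded to N5. N5 bears a formal positive charge and is doubly bonded to N1, which bears a formal negative charge. C4 and N1 are the two ends of this chain, and N5 in the middle gains no new partner.

In `[CH2:3]=[C:7](C)CO` the double bond runs between C7 and C3. C3 is a methylene end, and C7 carries a methyl group and a hydroxymethyl group.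

Next, join the ends. C4 meets C7, and N1 meets the methylene end C3. Each end of the chain finds one end of the double bond, so a ring closes. Reading round the product `C[C:4]1(C)[N:5]=[N:1][CH2:3][C@:7]1(C)CO`, we pass C4, N5, N1, C3 and C7, which makes a five-membered ring with no formal charges. C4 now has its two methyl groups, N5 and C7 as neighbours. C7 has C4, C3, the methyl group and the hydroxymethyl group, four different substituents, so it is a stereocentre as drawn.

In the calculation, one saddle point joins the reactants to this product, and at it the reacting atoms form a ring of five atoms.

No structure was relaxed in a solvent: each number there rests on single points at the gas-phase geometries and is set against the gas phase; energies are electronic, at B3LYP-D3(BJ)/def2-SVP, the barrier counted from the complex of the two partners; 0.5 kcal/mol or less counts as about the same. The calculation gives this ring closure a barrier of 20.1 kcal/mol in the gas phase. The hydroxymethyl group on C7 stands outside the list of bonds that change. The conductor-like model lowers the barrier by 0.7 kcal/mol in acetonitrile and lowers it by 0.4 kcal/mol in toluene: the second counts as about the same as in the gas phase. C3 keeps its two hydrogens from reactant to product. SMD lowers the barrier by 0.7 kcal/mol in acetonitrile and leaves it unchanged to the tenth of a kcal/mol in toluene: the second counts as about the same as in the gas phase. For each solvent the two continuum models, the conductor-like one and SMD, give barriers within 0.5 kcal/mol of each other. The charges are IAO charges. The labelled atoms are C4, N5 and N1 of `C[C:4](C)=[N+:5]=[N-:1]` and C7 and C3 of `[CH2:3]=[C:7](C)CO`; at them C4-C7 and N1-C3 form, C4-N5 and C7-C3 drop to single bonds, and N5-N1 is drawn double on both sides. Signs aside, the labelled atoms bear 0.21 e less charge at the transition state than at the reactant end of the path. Of every 100 steps computed alike whose labelled atoms bear over 0.10 e less charge, signs aside, at the transition state, acetonitrile in the conductor-like model lowers the barrier in 31, leaves it about the same in 36 and raises it in 33: this step is one of the 31 with the lower barrier; in SMD acetonitrile lowers this step's barrier.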